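The bonds to be made and broken are read off the labelled atoms of the reaction as drawn, `O=c1o[cH:4][cH:1][cH:6][cH:7]1.Cl[CH:3]=[CH2:2]>>O=C1O[C@H:4]2[CH:1]=[CH:6][C@@H:7]1[CH2:2][C@@H:3]2Cl`. As drawn, from left to right, this step is a Diels-Alder reaction of a 2-pyrone with an alkene. The left side holds two molecules. One is an unsaturated six-membered lactone, its ring made up of an oxygen atom, a carbonyl carbon and four further carbon atoms, each of which bears one hydrogen. The other is a two-carbon alkene with a single chlorine atom. The right side holds one molecule, a bicyclic lactone. C7-C2 and C4-C3 are the new bonds. The drawing shows no bond that is cut outright; the changes among the remaining bonds are changes of order. C2-C3 drops to a single bond. The lactone ring is drawn with alternating double bonds: C1-C4 and C7-C6 drop to a single bond, and C6-C1 rises to a double bond. Among the reacting atoms, C4 carries the ring oxygen, C7 carries the carbonyl carbon, C3 carries the chlorine, and C2 is the methylene end of the alkene. In the product, C4 and C7 are bridgeheads, linked by three bridges: the oxygen and carbonyl carbon, C1 and C6, and C3 and C2. The product as drawn has a defined configuration at C4, C7 and C3. A single level serves throughout, B3LYP-D3(BJ)/def2-SVP in the gas phase, for geometries and harmonic frequencies too; throughout this class two molecules become one; a reaction energy here is the product side's energy less the reactant side's, taken between the separate, relaxed molecules of the two sides; free energies are for ideal gases at 298.15 K, each species at 1 atm. For this step the calculation gives a reaction energy of -27.1 kcal/mol in electronic energy and of -8.7 kcal/mol in free energy: its correction is +18.4 kcal/mol. By itself the entropy term is +14.8 kcal/mol: of two molecules' translation and rotation only one molecule's is left in the product; the rest of the correction, +3.6 kcal/mol, is zero-point energy and thermal enthalpy. Across all classes, over 22,021 computed steps in which two molecules become one (none larger than 28 non-hydrogen atoms), the median of the corrections is +18.1 kcal/mol and four in five fall between +16.1 kcal/mol and +19.7 kcal/mol; for a step whose class is not counted, that gives: electronic reaction energy plus 18.1 kcal/mol, margin 2.0 kcal/mol. That margin comes from the classes counted, most of them cycloadditions, and does not hold for every class: many steps that join two molecules add only about 15 kcal/mol. Counting this class alone, 317 steps give a median correction of +18.8 kcal/mol, four in five between +18.1 kcal/mol and +19.5 kcal/mol; this step lies inside that range. The reaction energy in free energy of a further step of this class is estimated by its electronic reaction energy plus 18.8 kcal/mol, the margin being 0.7 kcal/mol, as far as that range reaches from the median; it is the correction's spread that the margin measures: how accurate the reaction energy is at this level is another matter. Worked on this step, the rule by the count of molecules gives -9.0 kcal/mol; computed: -8.7 kcal/mol; 0.3 kcal/mol apart, inside the count's margin of 2.0 kcal/mol. By the class's median, -27.1 kcal/mol plus 18.8 kcal/mol, the estimate for this step is -8.3 kcal/mol: a gap of 0.4 kcal/mol to the computed -8.7 kcal/mol, inside the class's margin of 0.7 kcal/mol; on this step the rule by the count of molecules is the closer of the two.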